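Study notes, one step, read from the drawing first. In `[CH:1]#[N+:6][CH2-:8]`, C1 carries one hydrogen and a triple bond to N6, N6 holds the formal positive charge, and C8 is a methylene end with the formal negative charge. In `O=C1OC[CH:7]=[CH:9]1`, C7 and C9 are the two alkene carbons of a five-membered lactone ring: C9 sits next to the carbonyl carbon, and C7 sits next to the ring methylene on the oxygen side. Each alkene carbon bears one hydrogen. Whole step as drawn: `[CH:1]#[N+:6][CH2-:8].O=C1OC[CH:7]=[CH:9]1>>O=C1OC[C@H:7]2[CH2:8][N:6]=[CH:1][C@@H:9]12`. Two bonds form, C1-C9 and C8-C7, while C1-N6 drops to a double bond and C9-C7 drops to a single bond. As drawn, from left to right, this step is a 1,3-dipolar cycloaddition of a nitrile ylide to an alkene.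

What should this cost? The forecaster reasoned that the ylide is high in energy and needs only a slight bend to reach the saddle point. The forecaster thought that the frontier orbitals of the two partners would lie close. It also reasoned that the conjugated lactone would lower the barrier further. With no solvent to damp things, the barrier in electronic energy above the separated molecules should be very low. The other end of the path comes next. The forecaster reasoned that two pi bonds would be traded for two sigma bonds and that the unstable ylide would be consumed. The reaction energy should therefore be strongly negative, and the lost conjugation should trim it somewhat.

Time for numbers, and the convention goes down here: unless something else is named, an energy here is an electronic energy at ωB97M-V/def2-TZVP on geometries from B3LYP-D3(BJ)/def2-SVP in the gas phase and a barrier is counted from the separated molecules. Bare electronic energy is the place to start, and the saddle point stands at a barrier that comes to 4.9 kcal/mol in electronic energy above the separated molecules at ωB97M-V/def2-TZVP//B3LYP-D3(BJ)/def2-SVP in the gas phase. The blind forecast of 6.0 kcal/mol for the barrier in electronic energy above the separated molecules at ωB97M-V/def2-TZVP//B3LYP-D3(BJ)/def2-SVP in the gas phase turned out 1.1 kcal/mol too high, which counts as a hit.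

From here I walk through the kinds of energy, same saddle point, same zero. Zero-point energy brings a barrier that comes to 6.4 kcal/mol in electronic energy with zero-point energy above the separated molecules at ωB97M-V/def2-TZVP//B3LYP-D3(BJ)/def2-SVP in the gas phase. Enthalpy brings a barrier that comes to 5.7 kcal/mol in enthalpy above the separated molecules at ωB97M-V/def2-TZVP//B3LYP-D3(BJ)/def2-SVP in the gas phase. The harmonic free energy comes as a barrier that comes to 18.1 kcal/mol in free energy (harmonic, 1 atm) above the separated molecules at ωB97M-V/def2-TZVP//B3LYP-D3(BJ)/def2-SVP in the gas phase. Treating the low modes after Grimme gives a barrier that comes to 18.3 kcal/mol in free energy (low modes after Grimme, 1 atm) above the separated molecules at ωB97M-V/def2-TZVP//B3LYP-D3(BJ)/def2-SVP in the gas phase. A free energy for dissolved species refers to a standard state of fixed concentration, a molar one, where a free energy for a gas refers to a fixed pressure. With that reference the harmonic count shows a barrier that comes to 16.2 kcal/mol in free energy (harmonic, 1 M) above the separated molecules at ωB97M-V/def2-TZVP//B3LYP-D3(BJ)/def2-SVP in the gas phase, and the Grimme count shows a barrier that comes to 16.4 kcal/mol in free energy (low modes after Grimme, 1 M) above the separated molecules at ωB97M-V/def2-TZVP//B3LYP-D3(BJ)/def2-SVP in the gas phase.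

Now the starting point. So far everything hangs on the separated molecules as zero. With the other zero, the calculation has a barrier that comes to 8.0 kcal/mol in electronic energy above the complex of the two partners at ωB97M-V/def2-TZVP//B3LYP-D3(BJ)/def2-SVP in the gas phase. The Grimme free energy from the complex stands at a barrier that comes to 10.6 kcal/mol in free energy (low modes after Grimme, 1 atm) above the complex of the two partners at ωB97M-V/def2-TZVP//B3LYP-D3(BJ)/def2-SVP in the gas phase. Counted from the complex of the two partners the barrier in electronic energy at B3LYP-D3(BJ)/def2-SVP in the gas phase is 4.1 kcal/mol higher than counted from the separated molecules. One caution: in a basis of this size each partner borrows the other's basis functions once the two are close, which lowers the complex and the transition state by a few kcal/mol against the separated molecules (basis-set superposition).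

Last, where the step leads. The step closes on a -63.3 kcal/mol reaction energy in electronic energy between the minima at the two ends of the path at B3LYP-D3(BJ)/def2-SVP in the gas phase. The path also has a -70.2 kcal/mol reaction energy in electronic energy between the minima at the two ends of the path at ωB97M-V/def2-TZVP//B3LYP-D3(BJ)/def2-SVP in the gas phase. The calculation adds a -73.3 kcal/mol reaction energy in electronic energy between the separate, relaxed molecules of the two sides at ωB97M-V/def2-TZVP//B3LYP-D3(BJ)/def2-SVP in the gas phase. The blind forecast of -58.0 kcal/mol for the reaction energy in electronic energy between the separate, relaxed molecules of the two sides at ωB97M-V/def2-TZVP//B3LYP-D3(BJ)/def2-SVP in the gas phase turned out 15.3 kcal/mol too high.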